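What does this step do to its atoms, and what margin do I keep when I estimate the barrier of a further step of its kind?

Start with the drawing: `C[O:4][C:5](N)(N)[CH2:3][NH2:7]>>C[O:4][CH2:3][C:5](N)(N)[NH2:7]`. C5 carries two amino groups besides O4 and C3, O4 carries a methyl group, and C3 is a methylene carbon whose remaining bond goes to N7, the nitrogen of a primary amino group. In this step a carbon-nitrogen bond forms, a carbon-oxygen bond forms, a carbon-nitrogen bond breaks and a carbon-oxygen bond breaks; the steps of its class, steps that start from one molecule, taken from two public data sets and computed anew, all share this pattern of bonds between the same elements. Membership goes by the changing bonds and by which of them share an atom, not by what else the molecule bears; the largest member has 9 non-hydrogen atoms.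

The reactant is one open-chain molecule, and C5 is its carbon bonded to three heteroatoms. Two bonds break: C5-O4 breaks, which parts the methoxy oxygen from C5, and C3-N7 breaks, which parts the amino nitrogen from the methylene carbon. Two bonds form: C5-N7 forms, which gives N7 a place on C5, and C3-O4 forms, which gives O4 a place on C3. The reacting atoms are C3, O4, C5 and N7, and at the saddle point they form a ring of four atoms in which each of the four changing bonds is one side. The product, `C[O:4][CH2:3][C:5](N)(N)[NH2:7]`, is new in two ways: C5 now bears three amino groups, and C3 now bears the methoxy group.

The two barriers are taken from the minimum at the reactant end of the path; one level serves throughout, B3LYP-D3(BJ)/def2-SVP, for geometries and harmonic frequencies too; free energies are for an ideal gas at 1 atm, 298.15 K; in this class one molecule passes through the saddle point. From electronic to Gibbs free energy a barrier adds three changes: zero-point energy, thermal enthalpy, and entropy times minus the temperature. In electronic energy the barrier is 78.8 kcal/mol, in free energy 72.6 kcal/mol: this step's correction comes to -6.2 kcal/mol. In the 104 steps counted for this class the median correction is -4.1 kcal/mol, four in five from -5.5 kcal/mol to -2.4 kcal/mol; this step's correction lies under that range. An estimate for a further step of the class: its electronic barrier with 4.1 kcal/mol taken off, give or take 1.7 kcal/mol; at least four counted steps in five bear that out. What the median correction gives here, 74.7 kcal/mol, misses the computed 72.6 kcal/mol by 2.1 kcal/mol: outside the margin.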